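How high is the barrier of the step `CC(=O)[C:1](C)=[N+:8]=[N-:4].C[C:2](C1CC1)=[S:6]>>CC(=O)[C@@:1]1(C)[N:8]=[N:4][C@:2](C)(C2CC2)[S:6]1` at each of several levels of theory, and what is its reaction energy at each of them?

Two bonds have to be made, C1-S6 and N4-C2. No bond breaks outright in the drawing. C1-N8 drops to a single bond, and S6-C2 drops to a single bond. C1 is the diazo carbon, and it carries a methyl group and an acetyl group. C2 is the thiocarbonyl carbon, and it carries a methyl group and a cyclopropyl group. On the left N8 bears the positive formal charge and N4 the negative one; on the right both are uncharged. The product holds a five-membered ring that runs through C1, N8, N4, C2 and S6, and both C1 and C2 are stereocentres in it.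

The step drawn here, read from left to right, is a 1,3-dipolar cycloaddition of a diazo compound to a thiocarbonyl group.

The saddle point and the minima on both sides were optimised at B3LYP-D3(BJ)/def2-SVP in the gas phase. At the saddle point the reacting atoms form a ring of five atoms. Its shape is s-cis: the non-reacting carbonyl group on C1 has its oxygen on the same side of its bond to C1 as the double bond C1-N8. Every other level here is a single point on those structures.

Two things are open. What barrier and what reaction energy belong to the level of the optimisation? And what does each other level give for these structures, with what shift in the barrier?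

Unless the sentence names something else, read every energy as electronic energy at B3LYP-D3(BJ)/def2-SVP in the gas phase and every barrier as measured from the separated molecules. The calculation gives a barrier of 6.6 kcal/mol in electronic energy above the separated molecules at B3LYP-D3(BJ)/def2-SVP in the gas phase. For the whole step it has a -19.1 kcal/mol reaction energy in electronic energy between the separate, relaxed molecules of the two sides at B3LYP-D3(BJ)/def2-SVP in the gas phase.

Now the basis set: what does B3LYP-D3(BJ)/def2-TZVP give? The single point on the saddle point comes out with a barrier of 10.4 kcal/mol in electronic energy above the separated molecules at B3LYP-D3(BJ)/def2-TZVP//B3LYP-D3(BJ)/def2-SVP in the gas phase. Across the whole step, the single points yield a -14.5 kcal/mol reaction energy in electronic energy between the separate, relaxed molecules of the two sides at B3LYP-D3(BJ)/def2-TZVP//B3LYP-D3(BJ)/def2-SVP in the gas phase. Set against B3LYP-D3(BJ)/def2-SVP, B3LYP-D3(BJ)/def2-TZVP//B3LYP-D3(BJ)/def2-SVP raises the barrier, counted from the separated molecules, by 3.8 kcal/mol; both barriers are in electronic energy in the gas phase.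

Next, a second functional on that basis set: what does ωB97X-D/def2-TZVP give? Its single point on the saddle point has a barrier of 13.3 kcal/mol in electronic energy above the separated molecules at ωB97X-D/def2-TZVP//B3LYP-D3(BJ)/def2-SVP in the gas phase. For the two sides of the step there is a -21.0 kcal/mol reaction energy in electronic energy between the separate, relaxed molecules of the two sides at ωB97X-D/def2-TZVP//B3LYP-D3(BJ)/def2-SVP in the gas phase. Set against B3LYP-D3(BJ)/def2-SVP, ωB97X-D/def2-TZVP//B3LYP-D3(BJ)/def2-SVP raises the barrier, counted from the separated molecules, by 6.7 kcal/mol; both barriers are in electronic energy in the gas phase.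

The remaining level is B3LYP/6-31G(d), and the same two questions go to it. The saddle point now stands at a barrier of 17.5 kcal/mol in electronic energy above the separated molecules at B3LYP/6-31G(d)//B3LYP-D3(BJ)/def2-SVP in the gas phase. The step as a whole comes out with a -9.6 kcal/mol reaction energy in electronic energy between the separate, relaxed molecules of the two sides at B3LYP/6-31G(d)//B3LYP-D3(BJ)/def2-SVP in the gas phase. Set against B3LYP-D3(BJ)/def2-SVP, B3LYP/6-31G(d)//B3LYP-D3(BJ)/def2-SVP raises the barrier, counted from the separated molecules, by 10.9 kcal/mol; both barriers are in electronic energy in the gas phase.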